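In the step `N#C[C:5](C#N)=[CH:7][CH2:1][N:2]=[N+:8]=[N-:6]>>N#C[C:5](C#N)([CH:7]=[CH2:1])[N:6]=[N+:8]=[N-:2]`, which bonds change between which atoms, and what barrier does the calculation give it?

C5 bears two cyano groups and stands in a double bond to C7, which carries one hydrogen. C7 is joined by a single bond to the methylene carbon C1, and C1 bears the azide group through N2. That group is an unbranched chain of three nitrogens, N2, N8 and N6, drawn with two double bonds; N8 has the formal positive charge, and the end atom N6 has the formal negative charge.

The step drawn here, read from left to right, is a [3,3]-sigmatropic shift of an allylic azide (Winstein rearrangement).

The bond N6-C5 forms, joining the end of the azide chain to the carbon with the two cyano groups. N2-C1 breaks. C1-C7 rises to a double bond, and C7-C5 drops to a single bond. In the product, C5 bears the azide group through N6 beside its two cyano groups and C7, and it has no hydrogen. C1 is the methylene end of a new vinyl group, and N2 is now the end atom of the azide chain, with the formal negative charge.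

In this class one molecule passes through the saddle point; level, geometries and harmonic frequencies: B3LYP-D3(BJ)/def2-SVP, gas phase; both barriers count from the reactant at its lowest located minimum.

Vibrations keep half a quantum each even at absolute zero: the zero-point energy; its change on the way to the saddle point goes into the barrier.

This step's barrier is 32.3 kcal/mol in electronic energy and 30.5 kcal/mol with zero-point energy: a correction of -1.8 kcal/mol.

Over 71 counted steps of the class: a median correction of -1.4 kcal/mol, -1.6 kcal/mol to -1.1 kcal/mol for four in five; this step's correction lies under that range.

To estimate a further step of this class, take 1.4 kcal/mol off its electronic barrier and expect to be within 0.3 kcal/mol, as for at least four in five counted steps.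

Applied here the rule yields 30.9 kcal/mol, the calculation 30.5 kcal/mol; that leaves 0.4 kcal/mol, which is outside the margin.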